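I start where the forecaster started. The forecaster thought of a dipole adding across the ring double bond of a quinone, to close a new ring. The forecaster judged that double bond to be short of electrons. It reasoned that the acetyl group and the ring carbonyl groups would pull on it from both ends. The forecaster argued that the occupied orbital of the dipole would feed the empty orbital of the alkene, and it expected a low barrier from that. For the geometry, the forecaster reasoned that the carbon-carbon bond would run ahead of the carbon-oxygen bond, so it expected the carbon-carbon distance to be the shorter of the two at the saddle point. It thought that the carbon bearing the acetyl group would carry developing negative charge best. The forecaster assumed a strong release of energy, so it expected a transition state before the midpoint.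

Now I name things properly. In the structures, partner A is `C[C:8]#[N+:4][O-:1]`, which bears O1, N4 and C8, and partner B is `CC(=O)[C:2]1=[CH:9]C(=O)C=CC1=O`, which bears C2 and C9. I read the drawings. C8-C2 forms. O1-C9 forms. The triple bond C8-N4 drops to a double bond. The double bond C2-C9 drops to a single bond. The reacting atoms O1, N4, C8, C2 and C9 make a ring of five atoms at the transition state, with a carbonyl group turned s-cis to the reacting double bond beside it. The product is `CC(=O)[C@]12C(=O)C=CC(=O)[C@H]1ON=C2C`.

I take the orbitals next. For the frontier levels, the gap from the HOMO of partner A to the LUMO of partner B at B3LYP-D3(BJ)/def2-SVP, 2.8 eV, is smaller than the gap from the HOMO of partner B to the LUMO of partner A at B3LYP-D3(BJ)/def2-SVP, 8.1 eV. I move on to the geometry.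

What distance separates the two carbons at the saddle point? The optimised structure has C8-C2 measuring 2.21 Å at the transition state. The forecast of 2.20 Å for C8-C2 came out 0.01 Å too short, which counts as a hit. I commit to that and go to the oxygen end. There the same structure shows O1-C9 measuring 2.08 Å. On the carbon-oxygen contact, the forecast of 2.40 Å for O1-C9 came out 0.32 Å too long. The guess that the carbon-carbon distance would be the shorter of the two did not hold.

How far have the bonds come? One convention is needed here: bond orders are Wiberg bond orders in the IAO basis and charges are IAO charges, at B3LYP-D3(BJ)/def2-SVP. With it, the bond order of C8-C2 at the transition state, 0.28, and that of O1-C9, 0.32, are about the same. In terms of progress, the two forming bonds have made 32% of their change in bond order on average at the transition state. The electron count between the fragments comes next: partner A has given up 0.13 e of charge at the transition state. Along the whole way, along the path O1-C9 and C8-C2 change together, and the path runs in one stage. As for where the saddle point lies, the blind forecast that the transition state would be early holds: the saddle point is early.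

The energy remains. I fix the convention: unless something else is named, an energy here is an electronic energy at ωB97M-V/def2-TZVP on geometries from B3LYP-D3(BJ)/def2-SVP in the gas phase, and a barrier is counted from the complex of the two partners. The two ends of the path are linked by a reaction energy in electronic energy between the minima at the two ends of the path at ωB97M-V/def2-TZVP//B3LYP-D3(BJ)/def2-SVP in the gas phase that comes to -31.7 kcal/mol. How high is the climb? The calculation finds a barrier of 14.1 kcal/mol in electronic energy above the complex of the two partners at ωB97M-V/def2-TZVP//B3LYP-D3(BJ)/def2-SVP in the gas phase. The blind forecast of 10.0 kcal/mol for the barrier in electronic energy above the complex of the two partners at ωB97M-V/def2-TZVP//B3LYP-D3(BJ)/def2-SVP in the gas phase came out 4.1 kcal/mol too low.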